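Which groups sit on or next to the reacting atoms of `C[C:6](=[CH2:7])[CH:2]=[O:3].C1C[CH:8]=[CH:1]1>>C[C:6]1=[CH:2][O:3][C@H:8]2CC[C@H:1]2[CH2:7]1`? As drawn, from left to right, this step is a hetero-Diels-Alder reaction of a heterodiene with an alkene.

The heterodiene is `[CH2:7]=[C:6](C)[CH:2]=[O:3]`, methacrolein, with the four-atom chain O3, C2, C6, C7. O3 is the oxygen of an aldehyde group, double-bonded to C2, and C2 carries one hydrogen. C2 is attached to C6. C6 bears a methyl group and is double-bonded to C7, a methylene end with two hydrogens. The methyl group therefore stands on an inner atom of the chain, and neither end of the chain carries a carbon substituent.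

What does the alkene bring? The alkene `[CH:8]1=[CH:1]CC1` is cyclobutene, a ring of four carbons. C1 and C8 are its double-bonded pair. Each carries one hydrogen and is attached to one ring methylene group, and these two methylene groups are bonded to each other.

Which bonds form? Two bonds form. C7-C1 joins the methylene end of the heterodiene to one alkene carbon, and O3-C8 joins the oxygen to the other.

Which drawn bonds change their order? C6-C2 rises to a double bond. C7-C6 drops to a single bond, C2-O3 drops to a single bond, and C1-C8 drops to a single bond.

What shape does the transition state have? It is endo, and its reacting atoms form a ring of six atoms.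

What is new in the product `C[C:6]1=[CH:2][O:3][C@H:8]2CC[C@H:1]2[CH2:7]1`? It has a six-membered ring of C6, C2, O3, C8, C1 and C7, which shares C1-C8 with the four-membered ring. O3 now links C2 and C8, and C7 is a ring methylene group between C6 and C1.

Barriers from the separated molecules, in electronic energy, in the gas phase, on geometries optimised at B3LYP-D3(BJ)/def2-SVP. From B3LYP-D3(BJ)/def2-SVP to ωB97M-V/def2-TZVP this step's barrier goes from 16.9 kcal/mol to 23.5 kcal/mol: by +6.6 kcal/mol. Among the 153 steps of its class computed alike the median move is +7.1 kcal/mol; between +6.2 kcal/mol and +8.0 kcal/mol lie eight of ten: this step lies inside that span. For a next step of this class computed alike: add the class's median to the barrier at B3LYP-D3(BJ)/def2-SVP and allow for 0.9 kcal/mol: so near the sum came to the barrier at ωB97M-V/def2-TZVP in eight of ten or more of these steps. Tried on this step: 24.0 kcal/mol expected, 23.5 kcal/mol found at ωB97M-V/def2-TZVP: off by 0.5 kcal/mol, inside the allowance.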